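What the forecaster could see was the drawn structures, the bonds that change, the level and the medium; it saw no number of the calculation. The reaction as drawn is `CC#[C-:2].C[C:5](=[O:4])/[CH:7]=[CH:8]/C(F)(F)F>>CC#[C:2][C@H:8](C(F)(F)F)/[CH:7]=[C:5](/C)[O-:4]`. As drawn, from left to right, this step is a conjugate addition to an unsaturated carbonyl compound. Partner A is `[C-:2]#CC`, which bears C2, and partner B is `C[C:5](=[O:4])/[CH:7]=[CH:8]/C(F)(F)F`, which bears O4, C5, C7 and C8.

C2 ends the triple bond of partner A and carries the formal negative charge, with a methyl group at the far end of that chain. In partner B, C5 bears O4 and a methyl group, C7 and C8 share the carbon-carbon double bond, and C8 bears the trifluoromethyl group. One bond forms, C2-C8. As drawn, C8-C7 drops to a single bond, C7-C5 rises to a double bond and C5-O4 drops to a single bond. In the drawn product the negative charge stands on O4.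

The forecaster reasoned that the trifluoromethyl group should make C8 strongly electrophilic and lower the intrinsic barrier. The forecaster thought that the same group would give some of that gain back at the carbon under attack. The forecaster judged the carbanion at C2 a moderate nucleophile, and that should argue against a collapse with no barrier. The forecaster assumed that the attraction between the partners would already be spent in the complex, so a real barrier should remain above it. The forecaster argued that the step should be strongly exothermic, since a carbon anion would become a delocalized enolate and a strong carbon-carbon bond would form. It reasoned that such a step should have an early transition state. The forecaster concluded that the forming bond should still be long at that point.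

Now the calculation. Energies are given in electronic energy at ωB97M-V/def2-TZVP//B3LYP-D3(BJ)/ma-def2-SVP (with p functions on hydrogen) in a conductor-like polarizable continuum model of dimethyl sulfoxide, unless something else is named, and a barrier is counted from the complex of the two partners; the geometries were optimised in that medium too. The path runs in one stage.

The frontier orbitals come next. Partner A brings the HOMO of partner A at -5.9 eV at B3LYP-D3(BJ)/ma-def2-SVP (with p functions on hydrogen), and partner B brings the LUMO of partner B at -2.6 eV at B3LYP-D3(BJ)/ma-def2-SVP (with p functions on hydrogen). The gap from the HOMO of partner B to the LUMO of partner A at B3LYP-D3(BJ)/ma-def2-SVP (with p functions on hydrogen), 8.2 eV, is larger than the gap from the HOMO of partner A to the LUMO of partner B at B3LYP-D3(BJ)/ma-def2-SVP (with p functions on hydrogen), 3.3 eV.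

For the new bond, the optimised structures have a C2-C8 distance of 1.47 Å at the product end of the path and a C2-C8 distance of 2.52 Å at the transition state. The forecast of 2.30 Å for C2-C8 came out 0.22 Å too short.

Charges and bond orders describe the same saddle point. The charges are IAO charges and the bond orders are of Wiberg's kind, in the IAO basis, at B3LYP-D3(BJ)/ma-def2-SVP (with p functions on hydrogen). The reacting carbon of partner A shows a charge of -0.77 e on C2 at the reactant end of the path and a charge of -0.61 e on C2 at the transition state. The reacting carbon of partner B shows a charge of -0.15 e on C8 at the reactant end of the path and a charge of -0.09 e on C8 at the transition state. Between the two molecules, partner A has given up 0.20 e of charge at the transition state, and partner B has taken up 0.20 e of charge at the transition state.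

The saddle point carries a C2-C8 bond order of 0.18 at the transition state and a C7-C5 bond order of 1.11. The drawn double bonds appear there as a C8-C7 bond order of 1.67 and a C5-O4 bond order of 1.69. C2-C8 has made 17% of its change in bond order. The blind forecast that the transition state would be early holds: the saddle point is early.

The energy of the step remains. Its cost divides between the deformation of each molecule and their attraction: the 0.0 kcal/mol of electronic energy to distort partner A, the 4.0 kcal/mol of electronic energy to distort partner B and the electronic interaction energy of -1.5 kcal/mol between them add up to the barrier of 2.5 kcal/mol in electronic energy above the separated molecules at B3LYP-D3(BJ)/ma-def2-SVP (with p functions on hydrogen) in a conductor-like polarizable continuum model of dimethyl sulfoxide. Across the whole path the calculation has a reaction energy of -32.8 kcal/mol in electronic energy between the minima at the two ends of the path at ωB97M-V/def2-TZVP//B3LYP-D3(BJ)/ma-def2-SVP (with p functions on hydrogen) in a conductor-like polarizable continuum model of dimethyl sulfoxide. The step itself has a barrier in electronic energy above the complex of the two partners at ωB97M-V/def2-TZVP//B3LYP-D3(BJ)/ma-def2-SVP (with p functions on hydrogen) in a conductor-like polarizable continuum model of dimethyl sulfoxide that comes to 8.5 kcal/mol. The blind forecast of 5.0 kcal/mol for the barrier in electronic energy above the complex of the two partners at ωB97M-V/def2-TZVP//B3LYP-D3(BJ)/ma-def2-SVP (with p functions on hydrogen) in a conductor-like polarizable continuum model of dimethyl sulfoxide came out 3.5 kcal/mol too low.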